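The question: which bonds change in the step `C[C:4]#[N+:2][CH2-:8].CCS[CH:3]=[CH2:9]>>CCS[C@H:3]1[C:4](C)=[N:2][CH2:8][CH2:9]1`, and how high is its barrier?

Two bonds have to be made, C4-C3 and C8-C9, and no drawn bond has to break, while C3-C9 drops to a single bond. Read the left-hand partner along its chain: a methyl group on C4, a triple bond from C4 to N2, a positive formal charge on N2, then a single bond from N2 to C8, a methylene end with a negative formal charge. The two formal charges stand on neighbouring atoms, and the partner is neutral overall. C4 and C8 are the two ends of the chain of three atoms C4, N2 and C8, and each end takes one new bond. The right-hand partner carries an ethyl group on sulfur, the sulfur on C3, and a double bond from C3 to the terminal methylene C9. Here too each carbon of the double bond takes one new bond. The labels fix the pairing: C4, which bears the methyl group, joins C3, which bears the sulfur, and the methylene end C8 joins the methylene C9. The product therefore has a ring of five atoms, running C3, C4, N2, C8, C9 and back to C3. In that ring C3 carries the ethylsulfanyl group and one hydrogen, C4 carries the methyl group and a double bond to N2, and C8 and C9 are both methylene groups. The triple bond at N2 is a double bond in the product, and neither formal charge remains. C3 is a stereocentre in the product as drawn, and the drawing gives it one configuration. C4-C3 and C8-C9 both form in the same step, so this step has one saddle point, and its height is what remains to be asked.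

No structure was relaxed in a solvent: each number there rests on single points at the gas-phase geometries and is set against the gas phase; energies are electronic, at B3LYP-D3(BJ)/def2-SVP, the barrier counted from the complex of the two partners; 0.5 kcal/mol or less counts as about the same. The calculation gives a barrier of 7.6 kcal/mol in the gas phase. In acetonitrile the barrier moves up 0.4 (conductor-like model) and up 0.4 (SMD), in toluene up 0.2 and down 0.1, in kcal/mol: all four lie within 0.5 and count as about the same as in the gas phase. The charges are IAO charges. The labelled atoms as drawn are C4, N2 and C8 in the left-hand partner and C3 and C9 in the right-hand partner; C4-C3 and C8-C9 form between them and C3-C9 drops to a single bond. The labelled atoms bear about as much charge, whatever its sign, at the transition state as at the reactant end of the path: within 0.10 e. Of every 100 of the 8,461 steps computed alike whose labelled atoms bear about as much charge, signs aside, at the transition state, within 0.10 e, acetonitrile in the conductor-like model lowers the barrier in 54, leaves it about the same in 33 and raises it in 13: this step is one of the 33 with about the same barrier; in SMD acetonitrile leaves this step's barrier about the same.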